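What has to happen for `C[C:5]1=[C:6](O)[O:4][N:3]([CH3:7])C1>>C[C:5]1([CH3:7])C[N-:3][O+:4]=[C:6]1O` to go, and how high is the climb?

Let us begin with the drawing. N3 carries the methyl group C7 and is bonded to the ring oxygen O4. O4 is bonded in turn to C6, which bears a hydroxy group and is double-bonded to C5. C5 carries a methyl group of its own, and a methylene links it back to N3, so the ring has five members. On the product side C5 bears two methyl groups, N3 has a formal negative charge and O4 a formal positive one. So the methyl group C7 moves from N3 to C5: C7-C5 forms and C7-N3 breaks. In the same step C6-C5 drops to a single bond and C6-O4 rises to a double bond.

From these structures one would expect C5 to attack the methyl carbon as C7-N3 is cleaved, much as a nucleophile displaces a leaving group at a saturated carbon. The forecaster reasoned that the separated charges of the product would make the step strongly endothermic. A step like that should have a late transition state, and the breaking of C7-N3 should lead the making of C7-C5. The forecaster judged methyl a poor migrating group, and it expected this and the charge separation to push the barrier up. The forecaster pictured the double bond capturing the methyl as it departs, and it expected one continuous stage with no intermediate plateau.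

Now for the calculation. The level is B3LYP-D3(BJ)/def2-SVP in the gas phase and the energies are given in electronic energy, unless something else is named; a barrier is counted from the minimum at the reactant end of the path. By bond order is meant the Wiberg bond order in the IAO basis, by charge the IAO charge.

Start with C7 and its two neighbours, N3 and C5. 3% into the stretch of the path in which the bonds change, the electronic energy at B3LYP-D3(BJ)/def2-SVP in the gas phase stands at 31.2 kcal/mol above the minimum at the reactant end of the path; C7-C5 is 2.61 Å long (bond order 0.02), C7-N3 is 1.75 Å long (0.92).

Where does the transition state lie? The transition state comes at 56% of the stretch of the path in which the bonds change. As for the position of this saddle point, the blind forecast that the transition state would be late does not hold: the two forming and breaking bonds have made 50% of their change in bond order at the transition state, on average: by that measure (under 40% early, over 60% late) it is central; where it lies on the way, in per cent of the stretch, is another measure.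

How high is it? One figure is a barrier in electronic energy above the minimum at the reactant end of the path at ωB97M-V/def2-TZVP//B3LYP-D3(BJ)/def2-SVP in the gas phase that comes to 75.9 kcal/mol. The path itself carries a barrier in electronic energy above the minimum at the reactant end of the path at B3LYP-D3(BJ)/def2-SVP in the gas phase that comes to 71.0 kcal/mol. The blind forecast of 55.0 kcal/mol for the barrier in electronic energy above the minimum at the reactant end of the path at B3LYP-D3(BJ)/def2-SVP in the gas phase was 16.0 kcal/mol too low.

Do the two bonds at the methyl group change in one go or in sequence? C7-N3 is half changed at 49% of the stretch of the path in which the bonds change, and C7-C5 is half changed at 62% of that stretch. The blind forecast that C7-N3 would change before C7-C5 along the path has the numbers leaning in its favour: they put C7-N3 ahead, though not by enough on every measure for a firm call. The forecast that the path would run in one stage holds: along the path the bonds change in one stage.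

Look again at C7, with N3 and C5 on either side. 99% into the stretch of the path in which the bonds change, the electronic energy at B3LYP-D3(BJ)/def2-SVP in the gas phase stands at 44.5 kcal/mol above the minimum at the reactant end of the path; C7-C5 is 1.71 Å long (bond order 0.89), C7-N3 is 2.60 Å long (0.05).

The point at 99% of that stretch is not the path's end: its energy stands 16.6 kcal/mol above the minimum at the product end of the path. The step carries a 27.9 kcal/mol reaction energy in electronic energy between the minima at the two ends of the path at B3LYP-D3(BJ)/def2-SVP in the gas phase.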